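Which bonds are made and broken in the step `COC(=O)C[C:5](=[CH2:2])[CH2:4][S@@:6](C)=[O:3]>>COC(=O)C[C:5]([CH2:2][O:3][S:6]C)=[CH2:4]`, and between which labelled atoms? The reactant `[CH2:2]=[C:5](CC(=O)OC)[CH2:4][S@@:6](C)=[O:3]` has a methylsulfinyl group on the methylene carbon C4, and its neighbour C5 carries the terminal methylene carbon C2 through a drawn double bond, along with a methylene arm that ends in a methyl ester. As drawn, from left to right, this step is a [2,3]-sigmatropic rearrangement of an allylic sulfoxide or selenoxide (the Mislow-Evans type). At the sulfur of the reactant, S6 bears a methyl group and a doubly bonded O3, and it is drawn with a defined configuration. The product `[CH2:4]=[C:5]([CH2:2][O:3][S:6]C)CC(=O)OC` is open-chain as well: C2 is now bonded to O3, and O3 links C2 to S6. In this molecule S6 bears O3 and the methyl group alone, and it is drawn with no configuration. The new bond on the product side is C2-O3, and the bond that is gone is C4-S6. S6-O3 drops to a single bond. C2-C5 drops to a single bond. C5-C4 rises to a double bond, and C4 becomes the terminal methylene carbon of the product. At the transition state the reacting atoms C2, O3, S6, C4 and C5 form a ring of five atoms. The geometries come from B3LYP-D3(BJ)/def2-SVP and stay the same at both levels; all energies are electronic energies in the gas phase; by reaction energy is meant the difference between the reactant and the product, each at its lowest located minimum. This step's reaction energy is -8.7 kcal/mol at B3LYP-D3(BJ)/def2-SVP and 2.1 kcal/mol at ωB97M-V/def2-TZVP; the shift is +10.8 kcal/mol; the reaction energy's sign turns between the two levels. Among the 139 steps counted for this class, the shift has its median at +8.8 kcal/mol; +2.1 kcal/mol to +10.7 kcal/mol holds eight of ten; this step is among those counted and lies over that span. As to a further step of the class, add 8.8 kcal/mol to the value at B3LYP-D3(BJ)/def2-SVP, and the result estimates its reaction energy at ωB97M-V/def2-TZVP, give or take 6.7 kcal/mol, that span's farthest reach from its median; what the margin covers is the shift's spread among the counted steps, not the error of either level. On this step: -8.7 kcal/mol plus 8.8 kcal/mol gives 0.1 kcal/mol; at ωB97M-V/def2-TZVP the calculation gives 2.1 kcal/mol, 2.0 kcal/mol away, inside the margin; a step beyond the span's end nearer the median can still lie inside the margin, which is the span's longer side.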